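What happens in this step, bond by bond, and what barrier goes with it?

Start with the groups at the reacting atoms in the reaction as drawn, `[OH+]=C([CH:5]=[CH2:6])/[C:9](F)=[CH:3]/c1ccccc1>>OC1=[C:9](F)[C@H:3](c2ccccc2)[CH2:6][CH+:5]1`. The step drawn here, read from left to right, is a Nazarov cyclisation. C3 carries a phenyl ring and one hydrogen. C9, its partner in a double bond, carries a fluorine and is joined to an unlabelled carbon that bears the oxygen. That oxygen holds the formal positive charge; it is drawn with one hydrogen on it and a double bond to the unlabelled carbon. On the other side of this carbon stands C5, which bears one hydrogen and is double-bonded to C6, a methylene end with no other substituent.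

Read along the chain, the reactant is five carbons in a row: C6, C5, the unlabelled carbon, C9 and C3. A carbon-carbon double bond lies at each end of the row, and the protonated carbonyl group lies in the middle. The two terminal carbons are C6 and C3.

C6-C3 forms, and the chain closes to a ring of five carbons. C6-C5 drops to a single bond, and C9-C3 drops to a single bond. In the product, C3 is a ring carbon and a stereocentre, with its phenyl ring and hydrogen, and C6 is a ring methylene. The formal positive charge stands on C5. The unlabelled carbon bears a hydroxyl group and a new double bond to C9, which keeps its fluorine.

Geometries from B3LYP-D3(BJ)/def2-SVP; on them electronic energies in the gas phase, barriers from the reactant at its lowest located minimum. This step's barrier is 27.9 kcal/mol at B3LYP/def2-SVP and 26.2 kcal/mol at B3LYP-D3(BJ)/def2-SVP: it moves by -1.7 kcal/mol. Its class, 133 steps computed alike, has a median of -1.4 kcal/mol for that change, with eight of ten from -2.2 kcal/mol to -0.6 kcal/mol: this step lies inside that span. For a next step of this class computed alike: add the class's median to the barrier at B3LYP/def2-SVP and allow for 0.8 kcal/mol: in eight of ten or more of these steps the sum lay that near the barrier at B3LYP-D3(BJ)/def2-SVP. This step's own sum, 26.5 kcal/mol, misses its barrier at B3LYP-D3(BJ)/def2-SVP by 0.3 kcal/mol: within the allowance; with nothing added the two barriers lie 1.7 kcal/mol apart; this step is itself among the 133 steps counted.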